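`C1O[C-:9]1[NH+:2]=[CH2:8].O[CH3:7]`

As drawn, C9 of the first molecule is a member of a three-membered ring of two carbons and one oxygen; it carries a formal negative charge and is bonded to N2, which carries a formal positive charge and is double-bonded to the methylene end C8, while the second molecule is methanol, whose carbon C7 bears the hydroxyl group: `C1O[C-:9]1[NH+:2]=[CH2:8].O[CH3:7]>>O[CH2:7][CH2:8][NH:2][CH:9]1CO1`. The bonds that change in this step: a carbon-carbon bond forms, a carbon-hydrogen bond forms, a carbon-hydrogen bond breaks and a carbon-nitrogen double bond becomes a single bond; the members of its class, steps that start from two molecules, drawn from a public data set and recomputed here, share this pattern. Membership goes by the changing bonds and by which of them share an atom, not by what else the molecules bear; the largest member has 9 non-hydrogen atoms.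

C9 bears no hydrogen in the reactant, and N2 bears one. C8 bears two hydrogens, and C7 bears three, H7 among them. Two bonds form. C7-C8 forms between the carbon of methanol and the methylene end. C9-H7 forms on the ring carbon. C7-H7 breaks. C8-N2 drops to a single bond. The two molecules end as one. New in the product are a two-carbon chain that links the hydroxyl group to N2, now a neutral secondary amine nitrogen, and the former H7 on C9, which has lost its formal charge.

Geometries from B3LYP-D3(BJ)/def2-SVP; on them electronic energies in the gas phase, barriers from the separated molecules. From M06-2X/def2-TZVP to ωB97M-V/def2-TZVP this step's barrier goes from 22.5 kcal/mol to 21.8 kcal/mol: by -0.7 kcal/mol. Its class, 54 steps computed alike, has a median of -1.4 kcal/mol for that change, with eight of ten from -2.1 kcal/mol to -0.5 kcal/mol: this step lies inside that span. What carries over to a next step computed alike is the barrier at M06-2X/def2-TZVP plus the class's median, with an allowance of 0.9 kcal/mol, as an estimate of the barrier at ωB97M-V/def2-TZVP: of the steps counted, eight of ten or more bear that out. If nothing is added, this step's barrier at M06-2X/def2-TZVP is 0.7 kcal/mol off the one at ωB97M-V/def2-TZVP; the class's median added gives a sum of 21.1 kcal/mol, 0.7 kcal/mol away: within the allowance. The 54 steps counted include this step.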